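Which bonds have to be made and which broken in `[CH2:8]=[CH:7][CH:2]=[O:6].C[C:3]1=[CH:9]C1>>C[C@@:3]12C[C@@H:9]1[O:6][CH:2]=[CH:7][CH2:8]2`? As drawn, from left to right, this step is a hetero-Diels-Alder reaction of a heterodiene with an alkene. You make two new bonds, C8-C3 and O6-C9. C8-C7 drops to a single bond, C2-O6 drops to a single bond, C3-C9 drops to a single bond, and C7-C2 rises to a double bond. What do you have on the left? The heterodiene is acrolein, the chain C8, C7, C2, O6, with two hydrogens on C8 and one hydrogen on C2, the aldehyde carbon. The alkene is a cyclopropene whose double bond is C3-C9; C3 carries a methyl group and C9 carries one hydrogen. And on the right? You have one bicyclic molecule: a six-membered ring of O6, C2, C7, C8, C3 and C9, sharing C3-C9 with a three-membered ring. O6 links C2 and C9 as the oxygen of an enol ether. Each reaction energy is taken between the separate, relaxed molecules of the two sides; the energies are electronic, in the gas phase; both levels are run on one set of geometries, from B3LYP-D3(BJ)/def2-SVP. For this step the calculation gives a reaction energy of -53.6 kcal/mol at B3LYP-D3(BJ)/def2-SVP and of -46.2 kcal/mol at B3LYP-D3(BJ)/def2-TZVP, a shift of +7.4 kcal/mol. Over 174 counted steps of this class, the median shift is +7.1 kcal/mol and eight of ten fall between +6.6 kcal/mol and +7.9 kcal/mol; this step, not one of those counted, lies inside that span. As to a further step of the class, its reaction energy at B3LYP-D3(BJ)/def2-SVP plus 7.1 kcal/mol stands for the one at B3LYP-D3(BJ)/def2-TZVP, allowing 0.8 kcal/mol, that span's farthest reach from its median; it is the shift's spread that the margin measures: how near either level comes to the true value is another matter. Applied to this step, the rule turns -53.6 kcal/mol into -46.5 kcal/mol (plus 7.1 kcal/mol), where B3LYP-D3(BJ)/def2-TZVP gives -46.2 kcal/mol, 0.3 kcal/mol away, inside the margin.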